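Student: How close can somebody come to the transition state of this ring closure from the drawn structures alone?

Let us begin with what the forecaster had to work from. It saw the open chain `C/[CH:8]=[CH:1]\[C:5](N)=[CH:6]/N` and the ring `C[C@H:8]1[CH:1]=[C:5](N)[C@@H:6]1N`, the list of bonds that change, and the method and medium to be used. It saw no energy, no length and no bond order from the calculation.

The drawings themselves say this. C8 carries a methyl group and C6 an amino group, and these two carbons are the ends of a chain of four that runs over C1 and C5. C5 bears the second amino group. In the product C6-C8 is a new bond, so a ring of four carbons closes. C5-C6 drops to a single bond, C5-C1 rises to a double bond, and C1-C8 drops to a single bond.

From this the forecaster reasoned that the whole reorganisation would happen in a single motion. It expected the amino group on C5 to matter only slightly for the barrier, since that group does not stand at the new bond. The groups on C6 and C8 were thought to ease the closure somewhat, so the forecaster expected a barrier a little under that of the unsubstituted chain. The forecaster thought the barrier would still be high, because it assumed that trading two conjugated double bonds for a small ring costs energy. The forecaster inferred from that cost that the saddle point should look like the ring and come late. For the distance between the two ends it expected the value that it considered usual for closures of this kind.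

Now to the computed saddle point, where the reacting atoms form a ring of four atoms. Its geometry comes first: the optimised structure has C6-C8 at 2.29 Å at the transition state, with a single imaginary frequency of 561i cm-1. On that distance, the blind forecast of 2.15 Å for C6-C8 at the transition state is 0.14 Å shorter than the calculated value and counts as a hit. For scale, the finished ring has C6-C8 at 1.59 Å at the product end of the path.

How far have the bonds come at that point? A word on definitions: the charges are IAO charges and the bond orders are of Wiberg's kind, in the IAO basis, at B3LYP-D3(BJ)/def2-SVP. The new contact shows a bond order of 0.48 for C6-C8 at the transition state, and C6-C8 stands at 48% of its change in bond order. Around the ring, the calculation finds a bond order of 1.22 for C5-C6, a bond order of 1.48 for C5-C1 and a bond order of 1.34 for C1-C8. Along the path the bonds change in one stage. As to where the saddle point lies along the path, the blind forecast that the transition state would be late does not hold: the transition state is central.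

The energies remain, and their convention must be fixed: what follows is electronic energy at ωB97M-V/def2-TZVP on geometries from B3LYP-D3(BJ)/def2-SVP in the gas phase wherever nothing else is named, with each barrier counted from the minimum at the reactant end of the path. Between chain and ring there is a 4.0 kcal/mol reaction energy in electronic energy between the minima at the two ends of the path at ωB97M-V/def2-TZVP//B3LYP-D3(BJ)/def2-SVP in the gas phase. The climb to the saddle point is a barrier in electronic energy above the minimum at the reactant end of the path at ωB97M-V/def2-TZVP//B3LYP-D3(BJ)/def2-SVP in the gas phase that comes to 51.9 kcal/mol. The blind forecast of 38.0 kcal/mol for the barrier in electronic energy above the minimum at the reactant end of the path at ωB97M-V/def2-TZVP//B3LYP-D3(BJ)/def2-SVP in the gas phase lies 13.9 kcal/mol under the calculated value.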